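Consider the fragmentation `[H]/N=[CH:4]\[N:1]=[CH:7]/[CH2:6]O>>O[CH3:6].N=[C:4]=[N+:1]=[CH-:7]`, in which one chain falls into two molecules. How high is the barrier, and how long are the three forming and breaking bonds at the transition state? The convention for the answer is this: unless something else is named, an energy here is an electronic energy at B3LYP-D3(BJ)/def2-SVP in the gas phase, and a barrier is counted from the minimum at the reactant end of the path.

What must change? In the reactant `[H]/N=[CH:4]\[N:1]=[CH:7]/[CH2:6]O` the hydroxymethyl carbon C6 is bonded to C7, and C7 is joined through N1 to C4, which carries H4. The products are `[CH3:6]O` and `[CH-:7]=[N+:1]=[C:4]=N`. To reach them, C6-C7 breaks, C4-H4 breaks, and C6-H4 forms. H4 therefore travels from C4 to C6 while C6 leaves the chain.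

Where do these atoms stand at the saddle point? The starting geometry has a C6-C7 distance of 1.52 Å at the reactant end of the path and a C4-H4 distance of 1.10 Å. The optimised transition state shows lengths of 1.44 Å for C6-H4 and 2.74 Å for C6-C7 and 1.27 Å for C4-H4 at the transition state.

How far have the bonds themselves changed there? A word on the measure comes before the answer: the bond orders are of Wiberg's kind, in the IAO basis and the charges are IAO charges. By this measure, C6-C7 has covered 72% of the way to its product bond order at the transition state, while C4-H4 has covered 42% of the way to its product bond order. For the new bond, C6-H4 has covered 44% of the way to its product bond order. Of the two breaking bonds, at the transition state, C6-C7 is further along than C4-H4.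

What kind of transition state is this, then? Over all three bonds, the three forming and breaking bonds have made 53% of their change in bond order on average at the transition state, and this is a central transition state. As for the course of the path, along the path the bonds change in one stage.

Which motion carries the molecule over the top? The saddle point has a single imaginary frequency of 763i cm-1. Within that mode, C6-H4 makes up 58% of the stretching of the three forming and breaking bonds in the imaginary mode, and C4-H4 makes up 42% of the stretching of the three forming and breaking bonds in the imaginary mode.

What does the crossing cost? The calculation finds a barrier in electronic energy above the minimum at the reactant end of the path at B3LYP-D3(BJ)/def2-SVP in the gas phase that comes to 91.7 kcal/mol.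

In short: a barrier of 91.7 kcal/mol in electronic energy above the minimum at the reactant end of the path at B3LYP-D3(BJ)/def2-SVP in the gas phase; C6-H4 at 1.44 Å and C6-C7 at 2.74 Å and C4-H4 at 1.27 Å at the transition state. For steps of this kind the more reliable ωB97M-V/def2-TZVP puts the barrier about 9 kcal/mol higher than B3LYP-D3(BJ)/def2-SVP does, which would make it about 101 kcal/mol for this step.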